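`[Cl:1][C:2][Cl:5].COC(=O)OC(C)(C)[C:7]#[CH:8]>>COC(=O)OC(C)(C)[C:7]1=[CH:8][C:2]1([Cl:1])[Cl:5]`

`[Cl:1][C:2][Cl:5].CC(C)(c1cccc(F)c1)[C:7]#[CH:8]>>CC(C)(c1cccc(F)c1)[C:7]1=[CH:8][C:2]1([Cl:1])[Cl:5]`

The two reactions shown share their class: either one, taken from left to right as drawn, is an addition of a singlet carbene to an alkyne (a cyclopropene forms).

The single change between the two reactions is one group on the alkyne: the methoxycarbonyloxy member carries a methoxycarbonyloxy group where the 3-fluorophenyl member carries a 3-fluorophenyl group. In each member the left-hand side holds two molecules. One is the carbene, whose carbon C2 bears Cl1 and Cl5 and has no bond to the alkyne. The other is a terminal alkyne, with C7 and C8 joined by a triple bond and a hydrogen on C8. The right-hand side holds one molecule, a cyclopropene with a three-membered ring. That ring is closed by two bonds that the left-hand side lacks, C2-C8 and C2-C7. C7-C8, triple on the left-hand side, is a double bond on the right-hand side, and no bond drawn on the left-hand side is gone. The changed group stands on none of the atoms whose bonds change, but on an atom next to C7: it is bonded to a carbon that also bears two methyl groups, and that carbon is bonded to C7. This place is the same on both sides, with C7 an alkyne carbon on the left-hand side and a ring carbon on the right-hand side. In the methoxycarbonyloxy member the atom bonded to that carbon is an oxygen; in the 3-fluorophenyl member it is a carbon of the benzene ring, with the fluorine meta to it.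

Right-hand side less left-hand side, taken between the separate, relaxed molecules of the two sides: that is either member's reaction energy; neither the kind of energy nor the level changes: each number is an electronic reaction energy at B3LYP-D3(BJ)/def2-SVP; reaction energies are ranked with their signs, the more negative being the lower, and not ranked at 1.0 kcal/mol or less apart; the structures of reactants and products were optimised once, in the gas phase, and both media use them.

For the reaction energy in the gas phase the calculation returns -75.6 kcal/mol for the methoxycarbonyloxy member and -74.5 kcal/mol for the 3-fluorophenyl member: a difference of 1.1 kcal/mol, and the methoxycarbonyloxy member lies lower.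

In a conductor-like polarizable continuum model of toluene the methoxycarbonyloxy member shows a reaction energy of -74.9 kcal/mol, the 3-fluorophenyl member one of -74.3 kcal/mol: too close to call, the difference being 0.6 kcal/mol.

Run the 3-fluorophenyl member's reaction forwards and the methoxycarbonyloxy member's backwards, on paper: the energy of that exchange is the 3-fluorophenyl member's reaction energy less the methoxycarbonyloxy member's.

Between the gas phase and the conductor-like model of toluene the shifts in reaction energy are +0.7 kcal/mol for the methoxycarbonyloxy member, +0.2 kcal/mol for the 3-fluorophenyl member; the difference between the two changes by 0.5 kcal/mol, from +1.1 kcal/mol to +0.6 kcal/mol.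

For 249 counted pairs from 147 reactions of the class, the median sizes are 0.3 kcal/mol for the shift of a reaction energy and 0.2 kcal/mol for the change of a difference; in eight pairs out of ten the change stays at 0.4 kcal/mol or less; ranking is possible in the gas phase for 101 pairs: in the conductor-like model of toluene the ranking comes out the same in 82, opposite in none, too close to call in 19; this pair was itself counted for the class.

If a pair is a new one of this class, estimate the difference in the conductor-like model of toluene by the one in the gas phase; eight times out of ten the two lie within 0.4 kcal/mol; the ranking is kept in 82 of 101 ranked pairs; for a single reaction energy the median shift is 0.3 kcal/mol: above a difference's 0.2 kcal/mol, yet under twice that; the counts compare one setting with the other and give no verdict on the continuum model.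

The rule, applied to this pair, misses by 0.5 kcal/mol, outside the 0.4 kcal/mol allowed; and a ranking is possible in the gas phase (the methoxycarbonyloxy member lower) but not in the conductor-like model of toluene.

How often such an estimate holds was counted on some computed cases of the class; for further cases it may hold less often.

B3LYP-D3(BJ)/def2-SVP puts the gas-phase reaction energies too low: on the same geometries ωB97M-V/def2-TZVP gives -69.2 kcal/mol for the methoxycarbonyloxy member and -68.3 kcal/mol for the 3-fluorophenyl member.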